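`C[C:4](=O)[O:1]/[CH:5]=[N:2]/c1ccoc1`

A: The acetyl carbon C4 is bonded to O1, O1 is bonded to C5, C5 carries one hydrogen and a double bond to N2, and N2 bears a furan ring: `C[C:4](=O)[O:1]/[CH:5]=[N:2]/c1ccoc1>>C[C:4](=O)[N:2](c1ccoc1)[CH:5]=[O:1]`.
B: What changes between the two sides?
A: N2-C4 forms and O1-C4 breaks. C5-O1 rises to a double bond and C5-N2 drops to a single bond. On the right, N2 carries the acetyl group, the furan ring and C5 as a formyl group. The step drawn here, read from left to right, is a Mumm rearrangement.
B: What would one expect from the structures alone?
A: The forecaster reasoned that the lone pair of N2 would attack C4 while O1 let go. The forecaster pictured a cyclic transition state with C4 partly bonded to both N2 and O1. The forecaster judged that this cyclic arrangement would be the main cost of the climb.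
B: And the energy of the step as a whole?
A: The forecaster argued that the new carbon-oxygen double bond would be much stronger than the carbon-nitrogen double bond lost. It reasoned that an amide linkage would be better stabilized than an ester linkage. The step should therefore be downhill.
B: Now the calculation. How high is the saddle point?
A: The level is ωB97M-V/def2-TZVP//B3LYP-D3(BJ)/def2-SVP in the gas phase and the energies are given in electronic energy, unless something else is named; a barrier is counted from the reactant at its lowest located minimum. The calculation finds a barrier in electronic energy above the reactant at its lowest located minimum at ωB97M-V/def2-TZVP//B3LYP-D3(BJ)/def2-SVP in the gas phase that comes to 20.9 kcal/mol. On the height of the climb, the blind forecast of 30.0 kcal/mol for the barrier in electronic energy above the reactant at its lowest located minimum at ωB97M-V/def2-TZVP//B3LYP-D3(BJ)/def2-SVP in the gas phase came out 9.1 kcal/mol too high.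
B: That is bare electronic energy. What comes with the vibrations?
A: Zero-point terms bring a barrier in electronic energy with zero-point energy above the reactant at its lowest located minimum at ωB97M-V/def2-TZVP//B3LYP-D3(BJ)/def2-SVP in the gas phase that comes to 20.1 kcal/mol. Enthalpy brings a barrier in enthalpy above the reactant at its lowest located minimum at ωB97M-V/def2-TZVP//B3LYP-D3(BJ)/def2-SVP in the gas phase that comes to 19.8 kcal/mol.
B: And the free energy?
A: The free energy of activation is the gap in free energy between the saddle point and the reactant, with enthalpy and entropy terms both included. The harmonic treatment yields a barrier in free energy (harmonic, 1 atm) above the reactant at its lowest located minimum at ωB97M-V/def2-TZVP//B3LYP-D3(BJ)/def2-SVP in the gas phase that comes to 20.8 kcal/mol. The standard state enters with a barrier in free energy (harmonic, 1 M) above the reactant at its lowest located minimum at ωB97M-V/def2-TZVP//B3LYP-D3(BJ)/def2-SVP in the gas phase that comes to 20.8 kcal/mol.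
B: What of the low modes?
A: Treating them after Grimme gives a barrier in free energy (low modes after Grimme, 1 atm) above the reactant at its lowest located minimum at ωB97M-V/def2-TZVP//B3LYP-D3(BJ)/def2-SVP in the gas phase that comes to 20.5 kcal/mol. The same treatment at the other standard state gives a barrier in free energy (low modes after Grimme, 1 M) above the reactant at its lowest located minimum at ωB97M-V/def2-TZVP//B3LYP-D3(BJ)/def2-SVP in the gas phase that comes to 20.5 kcal/mol.
B: From where else can the count start?
A: The reactant end of the path is a zero of its own, with a barrier in electronic energy above the minimum at the reactant end of the path at ωB97M-V/def2-TZVP//B3LYP-D3(BJ)/def2-SVP in the gas phase that comes to 20.9 kcal/mol.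
B: And where does the step lead?
A: The path ends with a -14.7 kcal/mol reaction energy in electronic energy between the minima at the two ends of the path at ωB97M-V/def2-TZVP//B3LYP-D3(BJ)/def2-SVP in the gas phase. It also carries a -15.9 kcal/mol reaction energy in electronic energy between the minima at the two ends of the path at B3LYP-D3(BJ)/def2-SVP in the gas phase. The two sides show a -16.6 kcal/mol reaction energy in electronic energy between the separate, relaxed molecules of the two sides at ωB97M-V/def2-TZVP//B3LYP-D3(BJ)/def2-SVP in the gas phase. The blind forecast of -18.0 kcal/mol for the reaction energy in electronic energy between the separate, relaxed molecules of the two sides at ωB97M-V/def2-TZVP//B3LYP-D3(BJ)/def2-SVP in the gas phase came out 1.4 kcal/mol too low, which counts as a hit.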